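`C1C[C:8](=[CH2:2])[C:6]1=[CH2:1].FC[CH:4]=[O:5]`

The carbonyl carbon C4 of an aldehyde carries a hydrogen and a chain carbon, and that chain carbon bears the one group that differs between the two reactions: a fluoro group in one member and a methoxymethyl group in the other. Neither group stands on an atom that gains a bond; each sits one atom away from C4. The aldehyde is `[O:5]=[CH:4]CF` in the fluoro member and `COCC[CH:4]=[O:5]` in the methoxymethyl member. Both react with the same diene, `[CH2:1]=[C:6]1CC[C:8]1=[CH2:2]`, a four-membered ring with two methylene groups on neighbouring ring carbons, C6 and C8. The methylene ends are C1 and C2, and the aldehyde oxygen is O5. The reaction as drawn for the methoxymethyl member is `C1C[C:8](=[CH2:2])[C:6]1=[CH2:1].COCC[CH:4]=[O:5]>>COCC[C@H:4]1[CH2:1][C:6]2=[C:8](CC2)[CH2:2][O:5]1`. Two bonds form, C1-C4 and C2-O5. C4-O5 drops to a single bond, as do C1-C6 and C8-C2, while C6-C8 gains double-bond character.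

The forecaster reasoned that the aldehyde would act as the electrophile toward the diene, and that a more electron-poor C4 would give a lower barrier. A fluorine on the carbon next to C4 should pull electron density from the carbonyl by induction. The forecaster judged that the methoxymethyl chain would behave much like a plain alkyl chain, with its oxygen two carbons from C4. The forecaster expected the fluoro member to have the lower barrier, and it guessed a definite size for the gap.

The level is ωB97M-V/def2-TZVP//B3LYP-D3(BJ)/def2-SVP in the gas phase, the energies are given in electronic energy and a barrier is counted from the separated molecules, unless something else is named. The blind forecast that the fluoro member would have the lower barrier holds: the barrier in electronic energy above the separated molecules at ωB97M-V/def2-TZVP//B3LYP-D3(BJ)/def2-SVP in the gas phase for the fluoro member, 21.5 kcal/mol, is lower than that for the methoxymethyl member, 27.3 kcal/mol. In the calculation, the barrier in electronic energy above the separated molecules at ωB97M-V/def2-TZVP//B3LYP-D3(BJ)/def2-SVP in the gas phase of the fluoro member lies 5.8 kcal/mol below that of the methoxymethyl member. On the size of that gap, the blind forecast of 1.5 kcal/mol for the gap by which the fluoro member would lie below the other, both barriers taken in electronic energy above the separated molecules at ωB97M-V/def2-TZVP//B3LYP-D3(BJ)/def2-SVP in the gas phase, came out 4.3 kcal/mol too small.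

The varied group stands nearest to C4. The bond to ask about next is C1-C4, and in the optimised structures C1-C4 at the transition state of the methoxymethyl member, 1.99 Å, is longer than that bond at the transition state of the fluoro member, 1.95 Å. The other new bond closes at the aldehyde oxygen, and there C2-O5 at the transition state of the fluoro member, 2.11 Å, is longer than that bond at the transition state of the methoxymethyl member, 2.05 Å. Bond orders are Wiberg bond orders in the IAO basis, at B3LYP-D3(BJ)/def2-SVP. Each member's own pair of forming bonds is the next question: at the transition state of the methoxymethyl member, C2-O5 is less advanced than C1-C4, and C1-C4 is further along than C2-O5 at the transition state of the fluoro member. The two members are about the same in the mean share of their change in bond order that the two forming bonds have made and the synchronicity, all at the transition state, and the transition state is central in both members.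

The step ends at the product, `FC[C@H]1CC2=C(CC2)CO1` for the fluoro member and `COCC[C@H]1CC2=C(CC2)CO1` for the methoxymethyl member. For these two products, the reaction energy in electronic energy between the separate, relaxed molecules of the two sides at ωB97M-V/def2-TZVP//B3LYP-D3(BJ)/def2-SVP in the gas phase for the fluoro member, -26.2 kcal/mol, is lower than that for the methoxymethyl member, -21.9 kcal/mol. For the same two transition states, the barrier in electronic energy above the separated molecules at B3LYP-D3(BJ)/def2-SVP in the gas phase for the fluoro member, 15.0 kcal/mol, is lower than that for the methoxymethyl member, 22.1 kcal/mol.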